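What lay before the forecaster? Two drawn reactants, `C=[CH:7]C` and `[H]/N=[C:3](\C)[O:1]O`, the two products `[H]/N=[C:3](\C)[C:7](=C)C` and `O[OH:1]`, and the list of bonds that change. No number of any calculation was in view, neither a length nor an energy.

What do the drawings themselves say? C7 of the alkene carries H7, a methyl group and the double bond to the methylene end. C3 of the other reactant carries a methyl group, the double bond to nitrogen and O1, which is bonded to a second oxygen. C3-C7 forms and O1-H7 forms. C7-H7 breaks and C3-O1 breaks. The reacting atoms C3, O1, H7 and C7 make up a ring of four atoms at the transition state.

How high did the forecaster think the barrier would be? The forecaster reasoned that a four-centre exchange between closed-shell molecules should cost a great deal. It thought the vinylic bond to H7 to be strong and not acidic, and it thought the orbital overlap in so small a ring to be poor. Two features were expected to bring the cost down somewhat. The forecaster judged C3 to be an electrophilic carbon, and it judged the hydroperoxy group to be a reasonable leaving group.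

What did it picture for the geometry? The forecaster expected the bond from C3 to O1 to be largely broken at the transition state, since it thought that the leaving group would depart as the new carbon-carbon bond is made. The hydrogen transfer was expected to be only partly advanced, and H7 was expected to sit between C7 and O1 and somewhat closer to carbon. The forecaster assumed a small reaction energy. Weighing heavy-atom cleavage against a hydrogen transfer of intermediate extent, the forecaster judged that the transition state would be central.

The RGD1 data set gives the saddle point and the energies: electronic energies at B3LYP-D3/TZVP in the gas phase, each side as the set optimised it, each molecule on its own. Ours, on the set's geometries, are the bond orders (Wiberg, IAO basis) and the IAO charges, at B3LYP-D3(BJ)/def2-SVP. The set assigned the saddle point to this reaction with a trained classifier, and it reports no path followed from it at a DFT level.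

Where does the leaving oxygen stand? The optimised saddle point has a C3-O1 distance of 2.09 Å at the transition state. On this length, the forecast of 2.00 Å for C3-O1 is 0.09 Å shorter than the calculated value and counts as a hit.

And the hydrogen? It is found with a C7-H7 distance of 1.23 Å on the carbon side, and on the oxygen side the structure shows an O1-H7 distance of 1.41 Å. The forecast of 1.40 Å for O1-H7 is 0.01 Å shorter than the calculated value and counts as a hit.

What of the new carbon-carbon contact? The same geometry holds a C3-C7 distance of 2.07 Å, and the bond-order analysis assigns it a bond order of 0.36 for C3-C7.

How far has each bond changed? Among the breaking bonds, C3-O1 has made 70% of its change in bond order, and C7-H7 has made 42% of its change in bond order. Among the forming bonds, C3-C7 has made 34% of its change in bond order, and O1-H7 has made 30% of its change in bond order. C3-O1 is further along than C3-C7 at the transition state. On average the four forming and breaking bonds stand at 44% of their change in bond order at the transition state, and the analysis adds a synchronicity of 0.81 at the transition state. As to the look of the transition state, the blind forecast that the transition state would be central holds: the saddle point is central.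

What do the two sides differ by in energy? The data set has a reaction energy of 6.1 kcal/mol. For the back reaction it has a 74.5 kcal/mol reverse barrier above the separate products.

How high is the forward climb? The calculation gives a barrier of 80.5 kcal/mol above the separate reactants. Here the blind forecast of 70.0 kcal/mol for the barrier lies 10.5 kcal/mol under the calculated value. A second calculation, at the more reliable ωB97M-V/def2-TZVP//B3LYP-D3(BJ)/def2-SVP and with each molecule at its lowest located minimum, gives this step a forward barrier of 88.6 kcal/mol.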